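The question: for the step `Cl[B-:8](Cl)([CH2:3][CH:2]=[CH2:4])[N+:6](C1CC1)=[CH2:7]>>Cl[B:8](Cl)[N:6](C1CC1)[CH2:7][CH2:4][CH:2]=[CH2:3]`, how high is the barrier at each level of theory, and how far does that number differ from level to level?

The bond C4-C7 has to form, and the bond C3-B8 has to break. C4 is the terminal alkene carbon of the allyl group and C7 is the imine carbon. In the same step, C2-C3 rises to a double bond, C4-C2 drops to a single bond, and N6-C7 drops to a single bond. The cyclopropyl group on N6 and the two chlorine atoms on B8 are present unchanged on both sides. The step drawn here, read from left to right, is a transfer of the allyl group from boron to the imine carbon within the adduct of an allylborane with an imine, over a ring of six, giving an aminoborane.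

At the saddle point the reacting atoms form a ring of six atoms, in a chair shape. This saddle point and the minima on both sides were optimised at B3LYP-D3(BJ)/def2-SVP, and every other level here is a single point on those geometries. Two questions are open. How high is the barrier at each level, and how far does each value stand from that of the geometry's own level?

What follows is electronic energy at B3LYP-D3(BJ)/def2-SVP in the gas phase, with each barrier counted from the reactant at its lowest located minimum, wherever nothing else is named. The geometry's own level places the saddle point at a 7.7 kcal/mol barrier above the reactant at its lowest located minimum, in electronic energy at B3LYP-D3(BJ)/def2-SVP in the gas phase. A single point that changes the basis set alone yields a 7.3 kcal/mol barrier above the reactant at its lowest located minimum, in electronic energy at B3LYP-D3(BJ)/6-31G(d)//B3LYP-D3(BJ)/def2-SVP in the gas phase. Keeping that basis set and changing the functional, the calculation finds an 8.2 kcal/mol barrier above the reactant at its lowest located minimum, in electronic energy at M06-2X/6-31G(d)//B3LYP-D3(BJ)/def2-SVP in the gas phase. A third functional, back on the basis set of the geometry's own level, brings a 5.2 kcal/mol barrier above the reactant at its lowest located minimum, in electronic energy at PBE0-D3(BJ)/def2-SVP//B3LYP-D3(BJ)/def2-SVP in the gas phase. That functional on a further basis set has a 6.1 kcal/mol barrier above the reactant at its lowest located minimum, in electronic energy at PBE0-D3(BJ)/def2-TZVP//B3LYP-D3(BJ)/def2-SVP in the gas phase.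

Now the energy of the whole step, from reactant to product. The geometry's own level has a reaction energy of -21.8 kcal/mol between the reactant and the product, each at its lowest located minimum, in electronic energy at B3LYP-D3(BJ)/def2-SVP in the gas phase. The first single point yields a reaction energy of -20.8 kcal/mol between the reactant and the product, each at its lowest located minimum, in electronic energy at B3LYP-D3(BJ)/6-31G(d)//B3LYP-D3(BJ)/def2-SVP in the gas phase. The second has a reaction energy of -21.8 kcal/mol between the reactant and the product, each at its lowest located minimum, in electronic energy at M06-2X/6-31G(d)//B3LYP-D3(BJ)/def2-SVP in the gas phase. The third brings a reaction energy of -22.9 kcal/mol between the reactant and the product, each at its lowest located minimum, in electronic energy at PBE0-D3(BJ)/def2-SVP//B3LYP-D3(BJ)/def2-SVP in the gas phase. The fourth comes to a reaction energy of -21.8 kcal/mol between the reactant and the product, each at its lowest located minimum, in electronic energy at PBE0-D3(BJ)/def2-TZVP//B3LYP-D3(BJ)/def2-SVP in the gas phase.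

What separates each level from the geometry's own level? Taking the barriers in the same order, going from B3LYP-D3(BJ)/def2-SVP to B3LYP-D3(BJ)/6-31G(d)//B3LYP-D3(BJ)/def2-SVP, in electronic energy in the gas phase, moves the barrier, counted from the reactant at its lowest located minimum, by 0.4 kcal/mol: the two values count as about the same. For the second single point, going from B3LYP-D3(BJ)/def2-SVP to M06-2X/6-31G(d)//B3LYP-D3(BJ)/def2-SVP, in electronic energy in the gas phase, moves the barrier, counted from the reactant at its lowest located minimum, by 0.5 kcal/mol: the two values count as about the same. Turning to the third, going from B3LYP-D3(BJ)/def2-SVP to PBE0-D3(BJ)/def2-SVP//B3LYP-D3(BJ)/def2-SVP, in electronic energy in the gas phase, lowers the barrier, counted from the reactant at its lowest located minimum, by 2.5 kcal/mol. For the fourth, going from B3LYP-D3(BJ)/def2-SVP to PBE0-D3(BJ)/def2-TZVP//B3LYP-D3(BJ)/def2-SVP, in electronic energy in the gas phase, lowers the barrier, counted from the reactant at its lowest located minimum, by 1.6 kcal/mol.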